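`C/[CH:10]=[CH:1]/CC#N.Clc1ccc([C:9](=[O:6])[O:3][OH:8])cc1>>C[C@@H:10]1[C@@H:1](CC#N)[O:8]1.Clc1ccc([C:9]([OH:6])=[O:3])cc1`

`C/[CH:10]=[CH:1]/CC#N.C[C:9](=[O:6])[O:3][OH:8]>>C[C@H:10]1[C@H:1](CC#N)[O:8]1.C[C:9]([OH:6])=[O:3]`

The two reactions drawn here belong to one class: read from left to right, each is an epoxidation of an alkene by a peracid (the Prilezhaev reaction).

Both members start from the same alkene, a nitrile in which C10 and C1 are joined by the double bond. C10 carries a methyl group and C1 a cyanomethyl group, and the two stand trans as drawn. Both peracids also share one reacting chain: C9 is double-bonded to O6 and singly bonded to O3, and O3 is linked through O8 to H8. The bond changes are the same in the two members. C10-O8 and C1-O8 form, closing a three-membered ring of C10, C1 and O8. O8-O3 breaks, O8-H8 breaks, and H8-O6 forms. C10-C1 drops to a single bond, C9-O6 drops to a single bond, and O3-C9 rises to a double bond. The one group that is changed stands on C9. In the 4-chlorophenyl member it is a benzene ring with chlorine opposite the carbon attached to C9, and in the methyl member it is a methyl group. C9 itself gains no new neighbour and loses none; it stands next to O3 and O6, each of which gains or loses a bond, and two bonds from O8. Each member gives the epoxide, with the methyl group on C10 and the cyanomethyl group on C1. The two epoxides are drawn as mirror images, but each member gives both enantiomers. Each also gives a carboxylic acid in which the former H8 sits on O6 and the changed group stays on C9.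

For either member a barrier is the height above the separated molecules; electronic energy and the gas phase apply to every barrier here; a gap is called only where it is larger than 1.0 kcal/mol; each structure is the one optimised at B3LYP-D3(BJ)/def2-SVP, whatever the level of its energy. At B3LYP-D3(BJ)/def2-SVP one finds a barrier of 11.5 kcal/mol for the 4-chlorophenyl member and of 12.7 kcal/mol for the methyl member; the gap is 1.2 kcal/mol, and the lower barrier is the 4-chlorophenyl member's. At ωB97M-V/def2-TZVP the barrier is 22.6 kcal/mol for the 4-chlorophenyl member and 24.2 kcal/mol for the methyl member; between the two lies a gap of 1.6 kcal/mol, the 4-chlorophenyl member being the lower. The barriers move by +11.1 kcal/mol for the 4-chlorophenyl member and by +11.5 kcal/mol for the methyl member between B3LYP-D3(BJ)/def2-SVP and ωB97M-V/def2-TZVP; the gap, the methyl member's barrier less the 4-chlorophenyl member's, goes from +1.2 kcal/mol to +1.6 kcal/mol: a move of 0.4 kcal/mol. Taking the counted pairs of the class together, 734 pairs of 482 reactions, a barrier's move has a median size of 11.6 kcal/mol, a gap's move one of 0.7 kcal/mol, and eight of ten gaps move by no more than 1.3 kcal/mol; the order that is called at B3LYP-D3(BJ)/def2-SVP, in 534 pairs, stands at ωB97M-V/def2-TZVP in 496, is turned round in 2 and is too close to call in 36; this pair is among those counted. Turning to a further pair of the class, the gap at ωB97M-V/def2-TZVP is estimated as the gap at B3LYP-D3(BJ)/def2-SVP, plus or minus 1.3 kcal/mol in eight cases of ten; a barrier by itself moves by 11.6 kcal/mol in the median, at least twice as far as a gap (0.7 kcal/mol); these numbers leave aside how near either level comes to the truth. For this pair the gap's move is 0.4 kcal/mol: within the 1.3 kcal/mol that covers eight cases of ten; the order of the two holds, with the 4-chlorophenyl member the lower at B3LYP-D3(BJ)/def2-SVP as at ωB97M-V/def2-TZVP.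

How often such an estimate holds was counted on some computed cases of the class; for further cases it may hold less often.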